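What does the molecule look like at the top of the climb that closes this ring, and how much of the new bond exists there? The step reads `COC(=O)C[C:9]#[N+:5][CH-:1][C:4](C(C)(C)C)=[O:6]>>COC(=O)C[c:9]1[n:5][cH:1][c:4](C(C)(C)C)[o:6]1`. The step drawn here, read from left to right, is a ring closure of a C-acyl nitrile ylide to an oxazole.

On the left stands an open chain. C9 carries a methylene group bearing the methyl ester group, and it is triply bonded to N5, which has the formal positive charge. N5 is joined to C1, a carbon with one hydrogen and the formal negative charge. C1 is bonded to C4, which holds the tert-butyl group and is doubly bonded to O6. On the right the chain has closed. The product holds a five-membered ring. The drawing marks one new bond, C9-O6, and none that breaks. The methylene group with its ester sits on one reacting atom, C9, and the tert-butyl group sits on C4, the neighbour of the other reacting atom, O6. C1 keeps its hydrogen. The triple bond C9-N5, the double bond C4-O6 and the single bond C1-C4 of the left-hand drawing become bonds of the ring on the right.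

This leaves several questions open. How close have O6 and C9 come at the transition state? How much of the new bond is present there, and what bond orders do C1-C4, C9-N5 and C4-O6 have at that point? Has charge moved between O6 and C9? How high is the climb, and where does the step end?

In the calculation, the optimised structure has a C9-O6 distance of 2.45 Å at the transition state, set against a C9-O6 distance of 1.36 Å at the product end of the path. For the state of each bond, the bond orders are of Wiberg's kind, in the IAO basis and the charges are IAO charges, at B3LYP-D3(BJ)/def2-SVP. The new bond has a C9-O6 bond order of 0.18 at the transition state, and C9-O6 stands at 10% of its change in bond order. The ring bonds beside it show a C1-C4 bond order of 1.18, a C9-N5 bond order of 2.11 and a C4-O6 bond order of 1.64. On the matter of charge, C9 carries a charge of 0.06 e on C9 at the reactant end of the path and a charge of 0.12 e on C9 at the transition state. O6 has a charge of -0.48 e on O6 at the reactant end of the path and a charge of -0.47 e on O6 at the transition state. This is an early transition state.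

The height of the climb and the end of the step remain. Unless something else is named, barriers are counted from the minimum at the reactant end of the path and given in electronic energy, in the gas phase, at ωB97M-V/def2-TZVP//B3LYP-D3(BJ)/def2-SVP. Passing the transition state takes a barrier of 0.4 kcal/mol in electronic energy above the minimum at the reactant end of the path at ωB97M-V/def2-TZVP//B3LYP-D3(BJ)/def2-SVP in the gas phase. The step ends with a reaction energy that comes to -50.8 kcal/mol in electronic energy between the minima at the two ends of the path at ωB97M-V/def2-TZVP//B3LYP-D3(BJ)/def2-SVP in the gas phase.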